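`CC(C)C(N)(O)[C:6](O)=[O:1].[H][H]`

What has to happen when a hydrogen molecule adds across the carbon-oxygen double bond of this acid, and what can I allow for in the barrier of such a step?

The bonds to make are C6-Ha and O1-Hb, and the bond to break is Hb-Ha, in this reaction: `CC(C)C(N)(O)[C:6](O)=[O:1].[H][H]>>CC(C)C(N)(O)[CH:6](O)[OH:1]`. A class means here the same pattern of bonds that form, break or change their order, between the same elements; its members are steps of two public data sets, computed anew.

Let us take the two partners one at a time. The larger one, `CC(C)C(N)(O)[C:6](=[O:1])O`, is a carboxylic acid, and C6 is its acid carbon. C6 carries three neighbours: O1 by a double bond, the oxygen of a hydroxyl group by a single bond, and the adjacent carbon by a single bond. That adjacent carbon bears no hydrogen. Its other three bonds go to an amino group, a hydroxyl group and an isopropyl group, and all of these stay as drawn on both sides of the reaction. O1 is bonded to C6 alone and carries no hydrogen.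

The other partner, `[H][H]`, is molecular hydrogen: Hb and Ha are bonded to each other and to nothing else.

Now read across the arrow. Hb-Ha breaks, and its two atoms end up on the two ends of the carbonyl group, all in the same step. At the saddle point, the reacting atoms C6, O1, Hb and Ha form a ring of four atoms. C6-O1 drops to a single bond. The product is `CC(C)C(N)(O)[CH:6](O)[OH:1]`: C6 now bears Ha and two hydroxyl groups, one of them new, made up of O1 and Hb.

The geometries come from B3LYP-D3(BJ)/def2-SVP; the barriers, electronic energies in the gas phase, count from the separated molecules. -2.7 kcal/mol: by so much this step's barrier moves from B3LYP/def2-SVP, 69.3 kcal/mol, to B3LYP-D3(BJ)/def2-SVP, 66.6 kcal/mol. Among the 44 steps of its class computed alike the median move is -2.2 kcal/mol; between -2.7 kcal/mol and -1.7 kcal/mol lie eight of ten: this step lies at the lower edge of that span. The barrier at B3LYP/def2-SVP with the class's median added came within 0.5 kcal/mol of the barrier at B3LYP-D3(BJ)/def2-SVP in eight of ten or more of these steps: allow for as much on a next step of the class. This step's own sum, 67.1 kcal/mol, misses its barrier at B3LYP-D3(BJ)/def2-SVP by 0.5 kcal/mol: within the allowance; with nothing added the two barriers lie 2.7 kcal/mol apart; this step is itself among the 44 steps counted.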